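On the left of `[BH3-:3][NH3+:5].C[C:1](C)=[N:4]c1ccncc1>>[BH2:3][NH2:5].C[CH:1](C)[NH:4]c1ccncc1`, B3 carries three hydrogens, H3 among them, and a formal negative charge; it is bonded to N5, which carries three hydrogens, H5 among them, and a formal positive charge. In the other molecule, C1 bears two methyl groups and is doubly bonded to N4, and N4 bears a pyridine ring, joined through the ring carbon para to the ring nitrogen. As drawn, from left to right, this step is a transfer of two hydrogens from an amine borane to an imine. On the boron side, B3-H3 breaks and H3-C1 forms at the imine carbon. On the nitrogen side, H5-N5 breaks and H5-N4 forms at the imine nitrogen. C1-N4 drops to a single bond. The new amine, `C[CH:1](C)[NH:4]c1ccncc1`, has C1 bearing the former H3 beside its two methyl groups and N4 bearing the former H5 beside C1 and the ring. The other product, `[BH2:3][NH2:5]`, has two hydrogens on B3 and two on N5, and it is drawn with no formal charges. The two barriers are taken from the separated molecules; one level serves throughout, B3LYP-D3(BJ)/def2-SVP, for geometries and harmonic frequencies too; free energies are for ideal gases at 1 atm each, 298.15 K; in this class two molecules meet at the saddle point. To the electronic barrier are added the changes in zero-point energy and thermal enthalpy and the entropy term, which is minus the temperature times the change in entropy. The electronic barrier of this step, 6.1 kcal/mol, becomes 18.7 kcal/mol in free energy: the correction amounts to +12.6 kcal/mol. At the saddle point the two partners travel and tumble as one body; the free motion that is lost shows in the entropy term, +14.8 kcal/mol by itself. 84 steps of the class are counted: their median correction is +10.3 kcal/mol, and four of five run from +9.1 kcal/mol to +11.7 kcal/mol; this step's correction lies over that range. With 10.3 kcal/mol added, the electronic barrier met the barrier in free energy within 1.4 kcal/mol in at least four of five counted steps; the same serves for a further step of the class. This step's own sum, 16.4 kcal/mol, misses the computed 18.7 kcal/mol by 2.3 kcal/mol: outside the margin.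

How often such an estimate holds was counted on some computed cases of the class; for further cases it may hold less often.

With the geometries unchanged, a better level, ωB97M-V/def2-TZVP, gives this step an electronic barrier of 14.5 kcal/mol.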